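Start at the reactant end of the path, where no bond has started to change: `[CH:4]#[N+:8][CH2-:5].C/[CH:2]=[CH:3]/C(F)(F)F>>C[C@H:2]1[CH2:5][N:8]=[CH:4][C@@H:3]1C(F)(F)F`. As drawn, from left to right, this step is a 1,3-dipolar cycloaddition of a nitrile ylide to an alkene.

Notes to self, atom by atom. The ylide `[CH:4]#[N+:8][CH2-:5]` has three heavy atoms and nothing else: C4, N8 and C5, in a chain. C4 carries one hydrogen and is drawn with a triple bond to N8. N8 bears the formal plus charge and has no hydrogen. C5 is a methylene end: it carries two hydrogens and the formal minus charge, and it is drawn with a single bond to N8. The two carbon ends of this molecule are the reacting ends, and C4 and C5 bear hydrogen alone, with no other group on either.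

The alkene `C/[CH:2]=[CH:3]/C(F)(F)F` has its double bond between C2 and C3. C2 carries one hydrogen and a methyl group. C3 carries one hydrogen and a trifluoromethyl group, so three fluorines sit on the carbon attached to a reacting atom. The methyl and trifluoromethyl groups are drawn trans across the double bond.

Now the bonds. Two bonds form, C4-C3 and C5-C2, each joining an end of the ylide to a carbon of the alkene. C4 goes to the carbon with the trifluoromethyl group, and C5 goes to the carbon with the methyl group. C3-C2 drops to a single bond. N8-C5 is a single bond as drawn in both the ylide and the product. No bond breaks as drawn, and every atom of the two reactants ends up in the product.

The product is `C[C@H:2]1[CH2:5][N:8]=[CH:4][C@@H:3]1C(F)(F)F`. Going round its ring by labels: C2, C5, N8, C4, C3, and back to C2. That ring has five members, four carbons and one nitrogen. It holds one carbon-nitrogen double bond, next to the carbon that carries the trifluoromethyl group. C5 keeps its two hydrogens and C4 its one. The methyl group stays on C2 and the trifluoromethyl group on C3, and both of these ring carbons are drawn as stereocentres.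

A bond's progress is the share made of its change in Wiberg bond order from end to end of the path; the energies, electronic, in the gas phase, at B3LYP-D3(BJ)/def2-SVP, count from the complex of the two partners. 8.4 kcal/mol up to the saddle point, -65.1 kcal/mol from end to end of the path. The saddle point has C4-C3 at 2.43 Å (bond order 0.22) and C5-C2 at 2.46 Å (bond order 0.24). 24%: so far, on the mean, the two forming bonds have come at the saddle point; over 166 steps of the class, computed alike, the median is 23%, and the middle eight tenths run from 17% to 27%: this step lies inside that span. These steps split at their median reaction energy, -61.9 kcal/mol: the more downhill half has its saddle points at a median of 22%, the other half at 24%: in this class the bonds have come less far at the saddle points of the more downhill steps; this step is of the more downhill half. Three classes, computed alike and ordered by their median reaction energies, each with that median and, behind it, the median of how far the bonds have come at its saddle points: this step's own class, 166 steps: -61.9 kcal/mol, 23%; 32 steps of the kind a cycloreversion of a primary ozonide to a carbonyl oxide and a carbonyl compound: -10.1 kcal/mol, 54%; 42 steps of the kind a Chugaev elimination: +2.6 kcal/mol, 45%. Within 6 points of the median of this step's class: there lie eight of ten or more of its steps, and so much a next step of the class has to allow for; less far the more downhill that next step is. For steps of this kind the more reliable ωB97M-V/def2-TZVP puts the reaction energy about 8 kcal/mol lower than B3LYP-D3(BJ)/def2-SVP does, which would make it about -73 kcal/mol for this step. At ωB97M-V/def2-TZVP the median reaction energy for this step's class would be about -70 kcal/mol in place of -61.9 kcal/mol.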